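Nothing but structures on the board to begin with: `C/[N+:1]([CH2-:3])=[CH:9]\[C:6](C)=O.COC[C:4]#[CH:8]>>COC[C:4]1=[CH:8][CH2:3][N:1](C)[C@H:9]1[C:6](C)=O`. As drawn, from left to right, this step is a 1,3-dipolar cycloaddition of an azomethine ylide to an alkyne. Partner A is `[CH2-:3]/[N+:1](C)=[CH:9]/[C:6](C)=O`, which bears N1, C3, C6 and C9, and partner B is `[CH:8]#[C:4]COC`, which bears C4 and C8.

The forecaster's first thought on seeing this was that the bare methylene carbon C3 should be the most electron-rich site of the ylide. The terminal carbon C8 of the alkyne was thought to be its most electrophilic end. The forecaster reasoned that this pairing should give a short C3-C8 at the transition state.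

Let us read the rest of the drawing before we go on. C9 carries the acetyl group, and C4 carries the methoxymethyl group. Those two carbons are the ends of the other new bond, C9-C4. The forecaster reasoned that the acetyl group should make C9 a poorer nucleophile. It argued that the substituent on C4 should retard this bond as well. The forecaster concluded that C9-C4 should stay long at the transition state and that C3-C8 should be the shorter of the two.

The product as drawn holds a five-membered ring with one nitrogen in it, and the alkyne has become a ring double bond. The forecaster reasoned that trading the alkyne's pi bond and the ylide's delocalized system for two sigma bonds should make the step strongly exergonic, and that such a step should have an early transition state with long forming bonds.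

That leaves the height of the barrier. The forecaster argued that an unactivated alkyne and a ylide stabilized by its acetyl group should raise the electronic barrier. It reasoned that joining two molecules into one should add a further cost in free energy.

We leave all that on the board and walk along the calculated path, starting from the separated partners. The path has a single stage. At the saddle point we put the ruler on the bond from C3 to C8 and find C3-C8 at 2.26 Å at the transition state, with C3-C8 at 1.50 Å at the product end of the path. The blind forecast of 2.20 Å for C3-C8 at the transition state came out 0.06 Å too short, which counts as a hit. We move the ruler to the other new bond and read C9-C4 at 2.56 Å, with C9-C4 at 1.52 Å at the product end of the path. The blind forecast of 2.52 Å for C9-C4 at the transition state came out 0.04 Å too short, which counts as a hit.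

A ruler gives distances, and we want a second measure of the same bonds. By bond order is meant the Wiberg bond order in the IAO basis, by charge the IAO charge, at B3LYP-D3(BJ)/def2-SVP. At the saddle point the two new contacts carry a bond order of 0.29 for C3-C8 at the transition state and a bond order of 0.18 for C9-C4. Three further bonds go on the board beside them, with a bond order of 2.58 for C4-C8, a bond order of 1.17 for C9-C6 and a bond order of 1.39 for C3-N1. How far have the two new bonds come? C3-C8 has covered 28% of the way to its product bond order, and C9-C4 has covered 18% of the way to its product bond order. On average the two forming bonds stand at 23% of their change in bond order. As for the look of the saddle point, the blind forecast that the transition state would be early holds: this is an early transition state.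

Next we follow the charge between the partners. Partner A has given up 0.10 e of charge at the transition state, and partner B has taken up 0.10 e of charge at the transition state. The orbitals of the two partners go up beside that. Partner A has the HOMO of partner A at -5.2 eV at B3LYP-D3(BJ)/def2-SVP and the LUMO of partner A at -1.5 eV at B3LYP-D3(BJ)/def2-SVP. Partner B has the HOMO of partner B at -7.4 eV at B3LYP-D3(BJ)/def2-SVP and the LUMO of partner B at 0.6 eV at B3LYP-D3(BJ)/def2-SVP. Which pairing of these orbitals has the narrower gap? The gap from the HOMO of partner A to the LUMO of partner B at B3LYP-D3(BJ)/def2-SVP, 5.8 eV, and the gap from the HOMO of partner B to the LUMO of partner A at B3LYP-D3(BJ)/def2-SVP, 5.9 eV, are about the same.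

Now for the energies, which we have kept until the geometry stands on the board. The setting, unless another is named: free energy (low modes after Grimme, 1 M), ωB97M-V/def2-TZVP//B3LYP-D3(BJ)/def2-SVP, the gas phase, with a barrier measured from the separated molecules. Across the whole step the calculation gives a -61.4 kcal/mol reaction energy in free energy (low modes after Grimme, 1 M) between the separate, relaxed molecules of the two sides at ωB97M-V/def2-TZVP//B3LYP-D3(BJ)/def2-SVP in the gas phase. What does a continuum around the molecules do to the climb? Going from the gas phase to the SMD (solvation model based on density) continuum model of acetonitrile at B3LYP-D3(BJ)/def2-SVP, in electronic energy, raises the barrier, counted from the separated molecules, by 1.7 kcal/mol. For the other medium, going from the gas phase to the SMD (solvation model based on density) continuum model of toluene at B3LYP-D3(BJ)/def2-SVP, in electronic energy, moves the barrier, counted from the separated molecules, by 1.0 kcal/mol: the two values count as about the same.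

Last, the height of the barrier itself. Keeping the structures of the saddle point and of the minima on both sides as B3LYP-D3(BJ)/def2-SVP gave them, the barrier in free energy (low modes after Grimme, 1 M) above the separated molecules in the gas phase is 12.1 kcal/mol at B3LYP-D3(BJ)/def2-SVP, 14.4 kcal/mol at M06-2X/6-311+G(d,p), 12.8 kcal/mol at M06-2X/6-31G(d), 15.2 kcal/mol at ωB97X-D/6-311+G(d,p) and 15.3 kcal/mol at ωB97M-V/def2-TZVP. The blind forecast of 25.0 kcal/mol for the barrier in free energy (low modes after Grimme, 1 M) above the separated molecules at ωB97M-V/def2-TZVP//B3LYP-D3(BJ)/def2-SVP in the gas phase came out 9.7 kcal/mol too high.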